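Question: follow the transfer of two hydrogen atoms from `O=CO` to `CN(C)C(=O)O` along the computed path, and say where the transition state lies, in what sequence the bonds change and how high the barrier is.

Answer. Begin at the reactant end, where every bond is still as drawn. The labelled structures are `O=[CH:6][OH:9]` and `CN(C)[C:5](O)=[O:1]`. In the acid that gives up its hydrogens, C6 carries H6 and the hydroxyl oxygen O9 carries H9. In the other molecule, C5 is bonded to the dimethylamino nitrogen, to a hydroxyl oxygen and, by a double bond, to O1. The products are `O=[C:6]=[O:9]` and `CN(C)[CH:5](O)[OH:1]`.

Reading the two sides against each other gives the list of changes. C5-H6 forms and O1-H9 forms. C6-H6 breaks and O9-H9 breaks. C6-O9 rises to a double bond, and C5-O1 drops to a single bond. The reacting atoms C5, H6, C6, O9, H9 and O1 close a ring of six atoms at the transition state. One hydrogen travels from carbon to carbon, the other from oxygen to oxygen.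

Three things are open. Where on the path does the transition state lie? Do the two hydrogens move in one motion, or one after the other? How high is the barrier?

Two conventions are needed to read what comes next. On the bonding, the charges are IAO charges and the bond orders are of Wiberg's kind, in the IAO basis. On the energies, the level is B3LYP-D3(BJ)/def2-SVP in the gas phase and the energies are given in electronic energy, unless something else is named; a barrier is counted from the complex of the two partners.

Now move along the path to its top and look at each hydrogen between its old and its new partner. For H9 the distances to compare are those to O9 and O1; for H6, those to C6 and C5. The calculation finds that at 40% of the stretch of the path in which the bonds change the electronic energy at B3LYP-D3(BJ)/def2-SVP in the gas phase is 41.5 kcal/mol above the complex of the two partners, with C5-H6 at 1.44 Å (bond order 0.40), O1-H9 at 1.02 Å (0.66), C6-H6 at 1.35 Å (0.47), O9-H9 at 1.52 Å (0.19). As for the location of the saddle point, the transition state comes at 40% of the stretch of the path in which the bonds change.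

The sequence of the two transfers is the second question, and it is settled by following the bond orders over the whole stretch. On the side of the new bonds, along the path C5-H6 lags behind O1-H9. On the side of the bonds of the acid, along the path C6-H6 lags behind O9-H9. As to the number of stages, the path has a single stage.

The third question is the height of the climb. The path's own top corresponds to a barrier in electronic energy above the complex of the two partners at B3LYP-D3(BJ)/def2-SVP in the gas phase that comes to 41.5 kcal/mol. A single-point energy on the same geometries yields a barrier in electronic energy above the complex of the two partners at ωB97M-V/def2-TZVP//B3LYP-D3(BJ)/def2-SVP in the gas phase that comes to 46.0 kcal/mol.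

What remains is the product end of the path. There the things to look at are the distances of H6 and H9 from the atoms they have left, the two new bonds on C5 and O1, and the energy at which the path arrives. In the computed structures, at 100% of the stretch of the path in which the bonds change the electronic energy at B3LYP-D3(BJ)/def2-SVP in the gas phase is 25.6 kcal/mol above the complex of the two partners, with C5-H6 at 1.12 Å (bond order 0.87), O1-H9 at 0.97 Å (0.80), C6-H6 at 1.95 Å (0.04), O9-H9 at 1.81 Å (0.06).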